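`c1ccc(-[c:6]2o[cH:8][cH:2][cH:7]2)cc1.C/[CH:9]=[CH:3]\C=O`

We start with what sits on the reacting atoms as drawn. In the five-membered ring, C6 carries the phenyl group and is bonded to the ring oxygen, and C8, the other neighbour of that oxygen, carries hydrogen. On the alkene, C3 carries the formyl group and C9 carries the methyl group. Here is the step: `c1ccc(-[c:6]2o[cH:8][cH:2][cH:7]2)cc1.C/[CH:9]=[CH:3]\C=O>>C[C@H:9]1[C@H:8]2O[C@:6](c3ccccc3)([CH:7]=[CH:2]2)[C@H:3]1C=O`. As drawn, from left to right, this step is a Diels-Alder reaction. Two bonds form, C6-C3 and C8-C9, so the carbon with the phenyl group meets the carbon with the formyl group. C7-C2 rises to a double bond, while C3-C9 drops to a single bond. We take the exo saddle point, whose reacting atoms form a ring of six atoms.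

How high is its barrier? Which kind of energy do we mean by that, and from where do we count? Here the level is ωB97M-V/def2-TZVP//B3LYP-D3(BJ)/def2-SVP in the gas phase, energies are told in electronic energy and a barrier is measured from the separated molecules, save where something else is named. For this saddle point the calculation gives an 18.8 kcal/mol barrier at ωB97M-V/def2-TZVP//B3LYP-D3(BJ)/def2-SVP in the gas phase, in electronic energy, above the separated molecules.

Now we go through the kinds of energy, one at a time. Next on the board stands a 20.2 kcal/mol barrier at ωB97M-V/def2-TZVP//B3LYP-D3(BJ)/def2-SVP in the gas phase, in electronic energy with zero-point energy, above the separated molecules. Enthalpy brings us to a 19.5 kcal/mol barrier at ωB97M-V/def2-TZVP//B3LYP-D3(BJ)/def2-SVP in the gas phase, in enthalpy, above the separated molecules. With free energy we write down a 34.4 kcal/mol barrier at ωB97M-V/def2-TZVP//B3LYP-D3(BJ)/def2-SVP in the gas phase, in free energy (harmonic, 1 atm), above the separated molecules.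

The treatment of low modes after Grimme gives each vibration an entropy between that of a harmonic oscillator and that of a free rotor, the softer the vibration the closer to the rotor, while zero-point energy and enthalpy stay harmonic. Applying it, we arrive at a 34.7 kcal/mol barrier at ωB97M-V/def2-TZVP//B3LYP-D3(BJ)/def2-SVP in the gas phase, in free energy (low modes after Grimme, 1 atm), above the separated molecules.

The standard state is the remaining choice on our list. The harmonic treatment then comes to a 32.5 kcal/mol barrier at ωB97M-V/def2-TZVP//B3LYP-D3(BJ)/def2-SVP in the gas phase, in free energy (harmonic, 1 M), above the separated molecules. The low-mode treatment comes to a 32.8 kcal/mol barrier at ωB97M-V/def2-TZVP//B3LYP-D3(BJ)/def2-SVP in the gas phase, in free energy (low modes after Grimme, 1 M), above the separated molecules.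

Each count until now starts from the separated molecules. The two partners also form a complex, and from that starting point we have a 24.6 kcal/mol barrier at ωB97M-V/def2-TZVP//B3LYP-D3(BJ)/def2-SVP in the gas phase, in electronic energy, above the complex of the two partners. How far apart do the two zeros lie? Counted from the complex of the two partners the barrier in electronic energy at B3LYP-D3(BJ)/def2-SVP in the gas phase is 7.7 kcal/mol higher than counted from the separated molecules. Keep basis-set superposition in mind: with a double-zeta basis, partners that sit close use each other's basis functions, so the complex and the saddle point both come out a few kcal/mol too low relative to the separated molecules.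

Now we turn to where the step leads. The calculation finds an 8.2 kcal/mol reaction energy at B3LYP-D3(BJ)/def2-SVP in the gas phase, in electronic energy, between the minima at the two ends of the path. We also write down a -1.2 kcal/mol reaction energy at ωB97M-V/def2-TZVP//B3LYP-D3(BJ)/def2-SVP in the gas phase, in electronic energy, between the minima at the two ends of the path.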